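The forecaster could see the structures, the bonds that change, the level and the medium. Every number of the calculation stayed hidden from it. I write the reaction down as it stood in front of it: `C[C:4](C)=[CH2:9].N[NH:1][CH2:6]O>>C[CH:4](C)[CH3:9].N/[N:1]=[CH:6]\O`. Partner A is `N[NH:1][CH2:6]O`, which bears N1, H1, C6 and H6, and partner B is `[CH2:9]=[C:4](C)C`, which bears C4 and C9.

I read the drawing first. On partner A, N1 carries an amino group and H1. C6 is joined to N1 and carries a hydroxyl group and H6. On partner B, C4 carries two methyl groups and is double-bonded to the methylene end C9. C4-H6 and C9-H1 form. H6-C6 and H1-N1 break. C6-N1 rises to a double bond, and C4-C9 drops to a single bond. So H1 travels from N1 to C9, and H6 travels from C6 to C4. At the transition state the reacting atoms form a ring of six atoms: N1, H1, C9, C4, H6 and C6.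

The forecaster pictured both hydrogens moving in one cyclic step. It reasoned that H1-N1 was the weaker of the two bonds to be broken. It thought that C9 was the more accessible and more electron-rich end of the double bond. The forecaster expected H1 to run ahead for those reasons. It expected a stretched H1-N1 and a C9-H1 still forming at the saddle point. The transfer of H6 should lag, since it would break the stronger bond. The forecaster judged that the hydrazino and hydroxyl groups on C6 would help. It still expected the breaking of H6-C6 to be the costly part of the step. The forecaster reasoned that the reaction would be only moderately exothermic, so the transition state should sit near the middle of the path. The forecaster concluded with one figure for the barrier and one length each for C9-H1 and H1-N1.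

Now I turn to the calculation. I fix the ground for every energy: barriers are counted from the complex of the two partners; unless something else is named they are given in electronic energy, in the gas phase, at ωB97M-V/def2-TZVP//B3LYP-D3(BJ)/def2-SVP. I begin with the two ends of the path. The balance of the step is a reaction energy of -14.1 kcal/mol in electronic energy between the minima at the two ends of the path at ωB97M-V/def2-TZVP//B3LYP-D3(BJ)/def2-SVP in the gas phase.

Next I want the height. Seen from the separated molecules, the calculation gives a barrier in electronic energy above the separated molecules at B3LYP-D3(BJ)/def2-SVP in the gas phase that comes to 32.6 kcal/mol. The height I am after is a barrier in electronic energy above the complex of the two partners at ωB97M-V/def2-TZVP//B3LYP-D3(BJ)/def2-SVP in the gas phase that comes to 50.6 kcal/mol. The blind forecast of 33.0 kcal/mol for the barrier in electronic energy above the complex of the two partners at ωB97M-V/def2-TZVP//B3LYP-D3(BJ)/def2-SVP in the gas phase was 17.6 kcal/mol too low.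

What does each partner pay to reach the saddle point? The electronic distortion energy of partner B at B3LYP-D3(BJ)/def2-SVP in the gas phase, 18.5 kcal/mol, is smaller than that of partner A, 45.9 kcal/mol. Then comes an electronic interaction energy of -31.9 kcal/mol between the two distorted partners at the transition state at B3LYP-D3(BJ)/def2-SVP in the gas phase. Now the frontier orbitals. The gap from the HOMO of partner B to the LUMO of partner A at B3LYP-D3(BJ)/def2-SVP, 7.9 eV, is larger than the gap from the HOMO of partner A to the LUMO of partner B at B3LYP-D3(BJ)/def2-SVP, 7.0 eV.

On to the geometry, starting with H1. The optimised structure has C9-H1 measuring 1.46 Å at the transition state. The forecast of 1.35 Å for C9-H1 was 0.11 Å too short. Then H1-N1: the path opens with H1-N1 measuring 1.02 Å at the reactant end of the path and arrives at H1-N1 measuring 1.23 Å at the transition state. The forecast of 1.30 Å for H1-N1 was 0.07 Å too long, which counts as a hit. For H6 the saddle point has C4-H6 measuring 1.36 Å and H6-C6 measuring 1.34 Å.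

Next I need charges and bond orders, and by bond order is meant the Wiberg bond order in the IAO basis, by charge the IAO charge, at B3LYP-D3(BJ)/def2-SVP. Charge moves between the partners: partner A has given up 0.15 e of charge at the transition state, and partner B has taken up 0.15 e of charge at the transition state. The two bonds between heavy atoms show a C6-N1 bond order of 1.22 at the transition state and a C4-C9 bond order of 1.30.

Does the path pause anywhere? The path has a single stage. I check the two bonds that break: along the path H6-C6 and H1-N1 change together.

How far has each bond come? C4-H6 has covered 48% of the way to its product bond order at the transition state, and H6-C6 has covered 49% of the way to its product bond order. On the side of H1, C9-H1 has covered 40% of the way to its product bond order, and H1-N1 has covered 41% of the way to its product bond order. The forecast that H1 would run ahead of H6 does not hold: by this measure H6 is slightly further along. On average the four forming and breaking bonds stand at 44% of their change in bond order. The blind forecast that the transition state would be central holds: the saddle point is central.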